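`COC(=O)[N:7]=[N+:5]=[N-:6].COC[CH:9]=[CH2:1]>>COC[C@@H:9]1[N:7](C(=O)OC)[N:5]=[N:6][CH2:1]1`

`COC(=O)[N:7]=[N+:5]=[N-:6].C[Se][CH:9]=[CH2:1]>>COC(=O)[N:7]1[N:5]=[N:6][CH2:1][C@@H:9]1[Se]C`

One class holds both reactions shown: taken from left to right as drawn, either one is a 1,3-dipolar cycloaddition of an azide to an alkene.

Both reactions have the same azide on the left-hand side, `COC(=O)[N:7]=[N+:5]=[N-:6]`: a chain of three nitrogens, N7, N5 and N6, with a methoxycarbonyl group on N7, a formal positive charge on N5 and a formal negative charge on N6. Beside it stands an alkene with a methylene end, C1, double-bonded to C9: `COC[CH:9]=[CH2:1]` in the methoxymethyl member and `C[Se][CH:9]=[CH2:1]` in the methylseleno member. The right-hand side of each is one molecule, `COC[C@@H:9]1[N:7](C(=O)OC)[N:5]=[N:6][CH2:1]1` for the methoxymethyl member and `COC(=O)[N:7]1[N:5]=[N:6][CH2:1][C@@H:9]1[Se]C` for the methylseleno member, with a ring of five atoms: N7, N5, N6, C1 and C9. The formal charges are gone. Two new bonds close that ring, N7-C9 and N6-C1. N7-N5 drops to a single bond, and C9-C1 drops to a single bond. As drawn, no connection between two atoms is lost outright. The one group that is changed stands on C9, an atom whose bonds change: on the left-hand side C9 is an alkene carbon, and on the right-hand side it is a ring carbon bonded to N7 and C1. The methoxymethyl group is attached there through its methylene carbon, the methylseleno group through selenium.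

The four reaction energies are electronic energies, computed for the gas phase; lower means further towards the negative; at 1.0 kcal/mol or less apart, two reaction energies are too close to call; a reaction energy is, for both members, the difference between the separate, relaxed molecules of the two sides, left-hand side subtracted from right-hand side; structures are not part of the comparison: reactants and products are those optimised at B3LYP-D3(BJ)/def2-SVP for both levels.

The reaction energies at M06-2X/def2-TZVP are -31.2 kcal/mol (the methoxymethyl member) and -27.4 kcal/mol (the methylseleno member); the difference comes to 3.8 kcal/mol, and the lower value belongs to the methoxymethyl member.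

For the reaction energy at ωB97M-V/def2-TZVP the calculation returns -34.0 kcal/mol for the methoxymethyl member and -30.5 kcal/mol for the methylseleno member, so that the methoxymethyl member lies 3.5 kcal/mol lower.

The difference, the methylseleno member's reaction energy less the methoxymethyl member's, is what a formal exchange would cost or give: the methylseleno member's reaction forwards together with the methoxymethyl member's backwards.

Putting ωB97M-V/def2-TZVP in place of M06-2X/def2-TZVP shifts the methoxymethyl member's reaction energy by -2.8 kcal/mol and the methylseleno member's by -3.1 kcal/mol; with its sign, the difference is +3.8 kcal/mol before and +3.5 kcal/mol after the change, 0.3 kcal/mol apart.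

Within the class (490 counted pairs from 505 reactions), signs aside, the median is 3.4 kcal/mol for a reaction energy's shift and 0.2 kcal/mol for a difference's change, and 0.4 kcal/mol bounds the change in eight pairs out of ten; a lower member is named at M06-2X/def2-TZVP in 333 pairs; at ωB97M-V/def2-TZVP that member stays lower in 317, gives way in none, and the call is too close in 16; this pair was itself counted.

On a further pair from this class, the difference at ωB97M-V/def2-TZVP can be put equal to the one at M06-2X/def2-TZVP, a rule that is off by 0.4 kcal/mol or less eight times out of ten; of the 333 ranked pairs the ranking survives in 317; one reaction energy alone shifts by 3.4 kcal/mol in the median, at least double the 0.2 kcal/mol of a difference; the 0.4 kcal/mol reflects how the differences scatter, not how accurate either level is.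

Carried over unchanged, this pair's difference would be off by 0.3 kcal/mol, within the 0.4 kcal/mol allowed; the ranking is the same both times: the methoxymethyl member lies lower at M06-2X/def2-TZVP and at ωB97M-V/def2-TZVP.

How often such an estimate holds was counted on some computed cases of the class; for further cases it may hold less often.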